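In `CO[B:8](OC)[CH2:9]/[CH:1]=[CH:3]/C.FC[CH:4]=[O:7]>>CO[B:8](OC)[O:7][C@H:4](CF)[C@@H:3](C)[CH:1]=[CH2:9]`, the bonds to be made are C3-C4 and B8-O7, and the bond to be broken is C9-B8. The step drawn here, read from left to right, is an allylboration of an aldehyde. On the left stand two molecules. The boronic ester carries two methoxy groups on B8, and its third substituent on boron is a chain attached through the methylene carbon C9. In that chain C9 is joined to C1, C1 is double-bonded to C3, and C3 bears a methyl group, drawn trans to C9 across the double bond. The second molecule is fluoroacetaldehyde, in which C4 carries one hydrogen, a fluoromethyl group and the double bond to O7. On the right stands one molecule, a borate ester, with three oxygen atoms on B8: those of the two methoxy groups and O7. C3-C1 drops to a single bond, C1-C9 rises to a double bond, and O7-C4 drops to a single bond. C1 and C9 make up a vinyl group on C3. C3 carries that vinyl group, the methyl group, one hydrogen and C4; C4 carries O7, the fluoromethyl group, one hydrogen and C3. Both C3 and C4 are stereocentres in the drawing, each with its configuration specified. Only the level of the energy changes: the geometries are those of B3LYP-D3(BJ)/def2-SVP; electronic energies in the gas phase are used throughout; each reaction energy is taken between the separate, relaxed molecules of the two sides. At B3LYP/def2-SVP this step's reaction energy is -41.8 kcal/mol; at B3LYP-D3(BJ)/def2-SVP it is -47.7 kcal/mol; that is a shift of -5.9 kcal/mol. For this class (98 counted steps), the shift has a median of -5.9 kcal/mol, eight of ten from -7.0 kcal/mol to -4.7 kcal/mol; this step, one of those counted, lies inside that span. For a further step of this class, take 5.9 kcal/mol off the value at B3LYP/def2-SVP, and the result estimates its reaction energy at B3LYP-D3(BJ)/def2-SVP, usually to within 1.2 kcal/mol, that span's farthest reach from its median; the margin is on the shift between the two levels alone, not on how accurate either level is. Worked on this step, -41.8 kcal/mol less 5.9 kcal/mol makes -47.7 kcal/mol: the value at B3LYP-D3(BJ)/def2-SVP, to the tenth.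

How often such an estimate holds was counted on some computed cases of the class; for further cases it may hold less often.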